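`[c:1]1(-[c:7]2cc([n:6][n:9]2-[c:5]2[cH:11]ccc[c:3]2[O:10]C)CCC[OH:4])ccc(c[cH:8]1)Cl`

Put your eye on the single bond N9-C5, the part that moves here. It links a benzene ring through C5 to a pyrazole through N9, and here you see the whole molecule: `[c:1]1(-[c:7]2cc([n:6][n:9]2-[c:5]2[cH:11]ccc[c:3]2[O:10]C)CCC[OH:4])ccc(c[cH:8]1)Cl`. Both energies and geometries were computed with a neural network potential named OrbMol v2. Now read the neighbours of that bond, one flank at a time. Around N9-C5, C3 bears a methoxy group, C11 bears a hydrogen, C7 bears an aryl ring and N6 is bare. The aryl ring on C7 carries a chlorine atom opposite C1, with C8 as one of its edge carbons. The pyrazole also holds a chain of methylene groups ending in a hydroxyl group, whose hydrogen is H4, and O10 is the methoxy oxygen on the benzene ring. The remaining carbons of the benzene ring carry hydrogens. No bond forms or breaks: this is a rotation about the bond linking two aromatic rings, by way of the flat form. You have two rings on one bond, each with a flank on either side of it.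

What does the drawing leave open? Which edge meets which, does the bond itself give way, does the ring on C7 sit still, can the chain reach O10, and what does the passage cost? Take these in turn, walking through the three points of the path.

Which edges meet? At the top C7 faces C11 and N6 faces C3. The twist of one ring against the other moves from about 60° through 1° at the top to about 70°. At the top the torsion angle C7-N9-C5-C3 comes to 178°. Where C7 passes C11, C1···H11 closes to 2.22 Å at the top. At the top, where N6 meets C3, N6···O10 is down to 2.56 Å.

Does the bond give way? N9-C5 is 1.42 Å at the outset, 1.43 Å at the top and 1.42 Å at the finish. At the top the angle N6-N9-C5 comes to 119°; it is 119° at the outset and 120° at the finish.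

Does the ring on C7 sit still? C7-C1 turns as well on the way.

Can the chain reach O10? At the outset the contact H4···O10 is 2.7 Å, at the top 2.2 Å, at the finish 4.6 Å. The potential approximates ωB97M-V with def2-TZVPD.

What, then, does the passage cost? Energies are gas-phase electronic energy, counted from the starting form. The molecule makes a climb of 11.2 kcal/mol to the saddle point. One initial conformer lies behind the barrier. The finish then lies behind a return barrier of 9.5 kcal/mol. Counted from the start, the final form is 1.7 kcal/mol higher. Only this passage was computed, not the one that brings C7 past C3.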